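Which groups sit on the reacting atoms? The step is drawn as `C[N:9]1[C:2](=O)[CH2:5][C@H:8]1c1c(F)c(F)c(F)c(F)c1F>>C[N:9]=[C:2]=O.Fc1c(F)c(F)c([CH:8]=[CH2:5])c(F)c1F`. The step drawn here, read from left to right, is a [2+2] cycloreversion of a beta-lactam to an alkene and an isocyanate.

What does each ring atom of the reactant bear? The reactant `C[N:9]1[C:2](=O)[CH2:5][C@H:8]1c1c(F)c(F)c(F)c(F)c1F` has a ring of four atoms, running N9, C2, C5, C8 and back to N9. N9 is the amide nitrogen and bears a methyl group. C2 is the carbonyl carbon of that amide, with its oxygen outside the ring. C5 is a methylene carbon with two hydrogens. C8 is a stereocentre and bears one hydrogen and a pentafluorophenyl group, an aromatic ring with fluorine on each of its five free carbons.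

Which bonds of the ring break? Two bonds break, and they lie on opposite sides of the ring: C5-C2, between the methylene carbon and the carbonyl carbon, and C8-N9, between the aryl-bearing carbon and the amide nitrogen.

What is new in the two products? The ring is lost, and each product has one new double bond between former ring atoms. N9-C2 rises to a double bond in the isocyanate `C[N:9]=[C:2]=O`, where C2 now bears only N9 and its oxygen. C5-C8 rises to a double bond in the alkene `[CH2:5]=[CH:8]c1c(F)c(F)c(F)c(F)c1F`, where C5 is a terminal methylene and C8 is a vinylic carbon bearing the pentafluorophenyl group.

Gas phase, electronic energies, barriers from the reactant at its lowest located minimum; the geometries come from B3LYP-D3(BJ)/def2-SVP. At B3LYP/def2-SVP this step's barrier is 51.8 kcal/mol, at B3LYP-D3(BJ)/def2-SVP 52.1 kcal/mol: a move by +0.3 kcal/mol. In its class, 43 steps computed alike, the same change comes to 0.0 kcal/mol in the median and to between -0.4 kcal/mol and +0.3 kcal/mol in eight of ten: this step lies at the upper edge of that span. A small median move, 0.0 kcal/mol: the allowance is what to mind; for a next step of this class computed alike, add the class's median to its barrier at B3LYP/def2-SVP and allow 0.4 kcal/mol either way for the barrier at B3LYP-D3(BJ)/def2-SVP: in the class itself that held for eight of ten or more of the steps. Left as it stands, this step's 51.8 kcal/mol at B3LYP/def2-SVP lies 0.3 kcal/mol from its barrier at B3LYP-D3(BJ)/def2-SVP; the class's median added gives a sum of 51.8 kcal/mol, 0.3 kcal/mol away: within the allowance. This step is one of the 43 steps counted.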